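`C/[N:9]=[C:8](\C)[O:3][c:2]1ccc(C=O)cc1>>C[N:9]([C:8](C)=[O:3])[c:2]1ccc(C=O)cc1`

`C/[N:9]=[C:8](\C)[O:3][c:2]1ccccc1>>C[N:9]([C:8](C)=[O:3])[c:2]1ccccc1`

As drawn, from left to right, either reaction is a Chapman rearrangement.

The formyl member and the hydrogen member share one reacting core. Each starting molecule is an imidate: a central carbon, C8, bears a methyl group, a double bond to N9 and a single bond to O3. N9 carries a methyl group of its own, and O3 links C8 to the aryl carbon C2. In both reactions the C2-N9 bond forms and the C2-O3 bond breaks, which hands the aryl ring from oxygen to nitrogen. As drawn, O3-C8 rises to a double bond and C8-N9 drops to a single bond. The aryl ring is a ring of six carbons. The one change between the members stands on this ring, on the carbon opposite the reacting carbon: the formyl member has a formyl group there, the hydrogen member a hydrogen atom. That ring position neither gains nor loses a bond, and it is no neighbour of an atom that does; three ring bonds separate it from C2. Each product is a tertiary amide, in which N9 carries its methyl group, the aryl ring and the acetyl group built from C8 and O3. The formyl group is drawn alike on both sides of its reaction.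

Both members' barriers are counted from the reactant at its lowest located minimum; a gap is called only where it is larger than 1.0 kcal/mol; the barriers are given in electronic energy, in the gas phase; both levels use one set of geometries, optimised at B3LYP-D3(BJ)/def2-SVP.

At B3LYP/def2-SVP one finds a barrier of 36.5 kcal/mol for the formyl member and of 41.0 kcal/mol for the hydrogen member; between the two lies a gap of 4.5 kcal/mol, the formyl member being the lower.

The formyl member's barrier stands at 36.2 kcal/mol and the hydrogen member's at 40.8 kcal/mol at B3LYP-D3(BJ)/def2-SVP; the gap is 4.6 kcal/mol, and the lower barrier is the formyl member's.

Set against B3LYP/def2-SVP, B3LYP-D3(BJ)/def2-SVP moves the formyl member's barrier by -0.3 kcal/mol and the hydrogen member's by -0.2 kcal/mol: the gap (the hydrogen member's barrier less the formyl member's) goes from +4.5 kcal/mol to +4.6 kcal/mol and so moves by 0.1 kcal/mol.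

Among 178 counted pairs that 132 reactions of the class form, the sizes of the moves have these medians: 0.2 kcal/mol for a barrier, 0.2 kcal/mol for a gap; for eight of ten gaps the move is 0.8 kcal/mol or less; counted over the 94 pairs whose gap is called at B3LYP/def2-SVP: the same order at B3LYP-D3(BJ)/def2-SVP in 86, the other order in none, too close to call in 8; the count takes in this pair too.

For a further pair of this class, the gap at B3LYP-D3(BJ)/def2-SVP is estimated as the gap at B3LYP/def2-SVP, plus or minus 0.8 kcal/mol in eight cases of ten; the barriers themselves move no further in this class: 0.2 kcal/mol in the median against 0.2 kcal/mol; the 0.8 kcal/mol comes from the spread of the gaps' moves and says nothing of the error of either level.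

With 0.1 kcal/mol, the move of this pair's gap lies within the allowance of 0.8 kcal/mol; and the order stands: the lower barrier is the formyl member's at B3LYP/def2-SVP and at B3LYP-D3(BJ)/def2-SVP.

How often such an estimate holds was counted on some computed cases of the class; for further cases it may hold less often.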